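I start with the bonds that have to change, and I read them off the drawn step: `C[Se:3]c1cccc(F)c1.C[C:7](=[O:4])[O:2][OH:9]>>C[Se@@:3](c1cccc(F)c1)=[O:9].C[C:7]([OH:4])=[O:2]`. Se3-O9 forms. H9-O4 forms. O9-H9 breaks. O9-O2 breaks. That makes two bonds made and two bonds lost. On the acid side, C7-O4 drops to a single bond and O2-C7 rises to a double bond. The step drawn here, read from left to right, is an oxidation of a selenide to the selenoxide by a peracid. Partner A is `C[Se:3]c1cccc(F)c1`, which bears Se3, and partner B is `C[C:7](=[O:4])[O:2][OH:9]`, which bears O2, O4, H9, C7 and O9.

Now the neighbours. Se3 carries a methyl group and a benzene ring with fluorine in the meta position. O9 is the end oxygen of the peroxide link, and it holds H9. C7 carries a methyl group, O2 and O4. So O9 has to move to Se3, and H9 has to move to O4.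

That leaves me three questions. Does the path stop at an intermediate? How far has each bond come at the saddle point? Which partner gives electrons?

I take the path. The path has a single stage. The optimised saddle point has 2.29 Å for Se3-O9 and 1.70 Å for H9-O4 and 1.00 Å for O9-H9 and 1.79 Å for O9-O2 at the transition state. It also has a single imaginary frequency of 276i cm-1. I look at what moves in that mode: O9-O2 makes up 50% of the stretching of the four forming and breaking bonds in the imaginary mode, and Se3-O9 makes up 47% of the stretching of the four forming and breaking bonds in the imaginary mode.

Now progress. Bond orders are Wiberg bond orders in the IAO basis and charges are IAO charges, at B3LYP-D3(BJ)/def2-SVP. I note that Se3-O9 has made 36% of its change in bond order at the transition state. For the peroxide link, O9-O2 has made 44% of its change in bond order. The hydrogen comes next. Along the path Se3-O9 changes before O9-H9. I also note that along the path H9-O4 and O9-H9 change together. Where does this put the saddle point between the two ends? The saddle point is early, and the four forming and breaking bonds have made 24% of their change in bond order on average at the transition state.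

On to the electrons. The gap from the HOMO of partner A to the LUMO of partner B at B3LYP-D3(BJ)/def2-SVP, 5.4 eV, is smaller than the gap from the HOMO of partner B to the LUMO of partner A at B3LYP-D3(BJ)/def2-SVP, 7.2 eV. I check the atoms next. Se3 shows a charge of 0.22 e on Se3 at the reactant end of the path and a charge of 0.47 e on Se3 at the transition state. O2 shows a charge of -0.16 e on O2 at the reactant end of the path and a charge of -0.33 e on O2 at the transition state.

How high is the climb? Unless something else is named, barriers are counted from the complex of the two partners and given in free energy (harmonic, 1 M), in the gas phase, at ωB97M-V/def2-TZVP//B3LYP-D3(BJ)/def2-SVP. The calculation arrives at a barrier of 19.9 kcal/mol at ωB97M-V/def2-TZVP//B3LYP-D3(BJ)/def2-SVP in the gas phase, in free energy (harmonic, 1 M), above the complex of the two partners. Where does the step end? It closes with a reaction energy of -37.6 kcal/mol at ωB97M-V/def2-TZVP//B3LYP-D3(BJ)/def2-SVP in the gas phase, in free energy (harmonic, 1 M), between the minima at the two ends of the path.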